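Which number is meant when somebody quotes "the barrier" for this step?

Several numbers can be meant, all for one saddle point, so let us start from the drawing: `C[CH:4]=[N+:2]=[N-:5].CC(C)[C:7]1=[CH:3]CCC1>>CC(C)[C@@:7]12CCC[C@@H:3]1[C@@H:4](C)[N:2]=[N:5]2`. In the first molecule, C4 carries a methyl group and a hydrogen, and it is bonded to N2, which is bonded to the end nitrogen N5. In the second molecule, C3 and C7 are the two ends of a double bond inside a five-membered carbon ring. C3 carries one hydrogen, and C7 carries an isopropyl group. On the right, C4-C3 and N5-C7 are new bonds, while C4-N2 and C3-C7 each drop to a single bond. The product has a second five-membered ring, fused to the first.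

The step drawn here, read from left to right, is a 1,3-dipolar cycloaddition of a diazo compound to an alkene.

Here is what one would expect from the structures alone. The forecaster reasoned that both alkene carbons were alkyl-substituted and electron-rich. It reasoned that a nucleophilic dipole would meet such an alkene across a wide frontier orbital gap, and it expected a comparatively high barrier. The forecaster expected the isopropyl group on C7 and the methyl group on C4 to push the barrier up further. The forecaster thought that the new quaternary center at C7 would do the same. It expected a strongly exothermic step because two strong single bonds would replace two weaker pi bonds and the charge separation of the diazo group would be relieved. It also expected the fused ring system and the quaternary carbon to trim that energy release somewhat.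

Now we need a convention. The level is ωB97M-V/def2-TZVP//B3LYP-D3(BJ)/def2-SVP in the gas phase, the energies are given in electronic energy and a barrier is counted from the separated molecules, unless something else is named. For this saddle point the calculation gives a barrier of 15.5 kcal/mol above the separated molecules, in electronic energy at ωB97M-V/def2-TZVP//B3LYP-D3(BJ)/def2-SVP in the gas phase. The blind forecast of 22.0 kcal/mol for the barrier in electronic energy above the separated molecules at ωB97M-V/def2-TZVP//B3LYP-D3(BJ)/def2-SVP in the gas phase was 6.5 kcal/mol too high.

Next come the kinds of energy. Zero-point energy is the first correction, and the climb becomes a barrier of 16.9 kcal/mol above the separated molecules, in electronic energy with zero-point energy at ωB97M-V/def2-TZVP//B3LYP-D3(BJ)/def2-SVP in the gas phase. Enthalpy comes next, with a barrier of 16.2 kcal/mol above the separated molecules, in enthalpy at ωB97M-V/def2-TZVP//B3LYP-D3(BJ)/def2-SVP in the gas phase. The free energy of activation is the free energy of the saddle point minus that of the separated molecules, at a chosen temperature and standard state. Free energy brings a barrier of 30.2 kcal/mol above the separated molecules, in free energy (harmonic, 1 atm) at ωB97M-V/def2-TZVP//B3LYP-D3(BJ)/def2-SVP in the gas phase. A separate treatment of the low modes gives a barrier of 30.4 kcal/mol above the separated molecules, in free energy (low modes after Grimme, 1 atm) at ωB97M-V/def2-TZVP//B3LYP-D3(BJ)/def2-SVP in the gas phase. A change of standard state brings a barrier of 28.3 kcal/mol above the separated molecules, in free energy (harmonic, 1 M) at ωB97M-V/def2-TZVP//B3LYP-D3(BJ)/def2-SVP in the gas phase. Both choices at once give a barrier of 28.5 kcal/mol above the separated molecules, in free energy (low modes after Grimme, 1 M) at ωB97M-V/def2-TZVP//B3LYP-D3(BJ)/def2-SVP in the gas phase. At B3LYP-D3(BJ)/def2-SVP in the gas phase, free energy (low modes after Grimme, 1 M) in place of electronic energy raises the barrier, counted from the separated molecules, by 13.0 kcal/mol.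

Then there is the method itself. Keeping the structures of the saddle point and of the minima on both sides as B3LYP-D3(BJ)/def2-SVP gave them, the barrier in electronic energy above the separated molecules in the gas phase is 11.5 kcal/mol at B3LYP-D3(BJ)/def2-SVP, 13.5 kcal/mol at M06-2X/6-31G(d), 14.7 kcal/mol at ωB97X-D/def2-SVP, 17.7 kcal/mol at ωB97X-D/def2-TZVP and 15.5 kcal/mol at ωB97M-V/def2-TZVP. Taking the changes in turn, in electronic energy in the gas phase, the change from B3LYP-D3(BJ)/def2-SVP to M06-2X/6-31G(d)//B3LYP-D3(BJ)/def2-SVP raises the barrier, counted from the separated molecules, by 2.0 kcal/mol. Likewise, in electronic energy in the gas phase, the change from B3LYP-D3(BJ)/def2-SVP to ωB97X-D/def2-SVP//B3LYP-D3(BJ)/def2-SVP raises the barrier, counted from the separated molecules, by 3.2 kcal/mol. In the same way, in electronic energy in the gas phase, the change from B3LYP-D3(BJ)/def2-SVP to ωB97X-D/def2-TZVP//B3LYP-D3(BJ)/def2-SVP raises the barrier, counted from the separated molecules, by 6.2 kcal/mol.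

Last, let us see where the step leads. The step shows a reaction energy that comes to -32.1 kcal/mol between the minima at the two ends of the path, in electronic energy at B3LYP-D3(BJ)/def2-SVP in the gas phase. It also shows a reaction energy that comes to -39.7 kcal/mol between the minima at the two ends of the path, in electronic energy at ωB97M-V/def2-TZVP//B3LYP-D3(BJ)/def2-SVP in the gas phase. The calculation adds a reaction energy that comes to -44.3 kcal/mol between the separate, relaxed molecules of the two sides, in electronic energy at ωB97M-V/def2-TZVP//B3LYP-D3(BJ)/def2-SVP in the gas phase. The blind forecast of -35.0 kcal/mol for the reaction energy in electronic energy between the separate, relaxed molecules of the two sides at ωB97M-V/def2-TZVP//B3LYP-D3(BJ)/def2-SVP in the gas phase was 9.3 kcal/mol too high.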